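Which groups stand at the reacting atoms of `C[C:1](=[CH2:4])[C:6](F)=[CH2:7].C/[N:5]=[CH:9]/C1OCCO1>>C[C:1]1=[C:6](F)[CH2:7][C@H:9](C2OCCO2)[N:5](C)[CH2:4]1`? C1 carries a methyl group and C6 carries fluorine. These two carbons are joined to each other, and each holds a methylene end by a double bond: C4 on C1, C7 on C6. In the imine, N5 carries a methyl group and C9 carries the cyclic acetal. C7-C9 and C4-N5 are the two new bonds. C7-C6, C1-C4 and C9-N5 each drop to a single bond, and C6-C1 rises to a double bond.

As drawn, from left to right, this step is a hetero-Diels-Alder reaction of a diene with a heterodienophile.

What should the climb cost? The forecaster reasoned that an imine with an alkyl group on nitrogen and a saturated acetal on carbon is a weak partner. It reasoned that no acid or metal is present to polarize it. The forecaster expected the diene to pay for reaching its cisoid arrangement as well. The barrier should carry both costs.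

And what should the step release? The forecaster reasoned that two pi bonds are traded for two sigma bonds. It expected a downhill step. It expected that release to be tempered because a carbon-nitrogen double bond is consumed in place of a second carbon-carbon one. The new ring, with its allylic nitrogen and fluorinated alkene, should be only moderately relaxed.

How high is the saddle point? Here the level is ωB97M-V/def2-TZVP//B3LYP-D3(BJ)/def2-SVP in the gas phase, energies are told in electronic energy and a barrier is measured from the separated molecules, save where something else is named. The calculation arrives at a barrier that comes to 21.7 kcal/mol in electronic energy above the separated molecules at ωB97M-V/def2-TZVP//B3LYP-D3(BJ)/def2-SVP in the gas phase. The blind forecast of 29.0 kcal/mol for the barrier in electronic energy above the separated molecules at ωB97M-V/def2-TZVP//B3LYP-D3(BJ)/def2-SVP in the gas phase turned out 7.3 kcal/mol too high.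

What happens to that figure when the kind of energy changes? Zero-point energy is the vibrational energy that a molecule keeps even in its lowest state. With that term included, the calculation reaches a barrier that comes to 23.9 kcal/mol in electronic energy with zero-point energy above the separated molecules at ωB97M-V/def2-TZVP//B3LYP-D3(BJ)/def2-SVP in the gas phase. Moving on to enthalpy brings a barrier that comes to 23.0 kcal/mol in enthalpy above the separated molecules at ωB97M-V/def2-TZVP//B3LYP-D3(BJ)/def2-SVP in the gas phase. Free energy is the next kind, and it comes with a barrier that comes to 38.3 kcal/mol in free energy (harmonic, 1 atm) above the separated molecules at ωB97M-V/def2-TZVP//B3LYP-D3(BJ)/def2-SVP in the gas phase. The treatment of the low modes is the next choice, and it yields a barrier that comes to 38.3 kcal/mol in free energy (low modes after Grimme, 1 atm) above the separated molecules at ωB97M-V/def2-TZVP//B3LYP-D3(BJ)/def2-SVP in the gas phase. A change of standard state leads to a barrier that comes to 36.4 kcal/mol in free energy (harmonic, 1 M) above the separated molecules at ωB97M-V/def2-TZVP//B3LYP-D3(BJ)/def2-SVP in the gas phase. Both choices at once yield a barrier that comes to 36.4 kcal/mol in free energy (low modes after Grimme, 1 M) above the separated molecules at ωB97M-V/def2-TZVP//B3LYP-D3(BJ)/def2-SVP in the gas phase.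

Where does the step lead?

The path ends with a reaction energy of -30.3 kcal/mol in electronic energy between the minima at the two ends of the path at ωB97M-V/def2-TZVP//B3LYP-D3(BJ)/def2-SVP in the gas phase.

The geometry method alone returns a reaction energy of -29.8 kcal/mol in electronic energy between the minima at the two ends of the path at B3LYP-D3(BJ)/def2-SVP in the gas phase.

The separate molecules show a reaction energy of -36.2 kcal/mol in electronic energy between the separate, relaxed molecules of the two sides at ωB97M-V/def2-TZVP//B3LYP-D3(BJ)/def2-SVP in the gas phase.

The blind forecast of -28.0 kcal/mol for the reaction energy in electronic energy between the separate, relaxed molecules of the two sides at ωB97M-V/def2-TZVP//B3LYP-D3(BJ)/def2-SVP in the gas phase turned out 8.2 kcal/mol too high.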